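Question: for the rearrangement `C[N:7]([CH2:4][CH:2]=[CH2:5])[C:1](c1cccnc1)=[CH2:6]>>C/[N:7]=[C:1](/c1cccnc1)[CH2:6][CH2:5][CH:2]=[CH2:4]`, say what happens at the reacting atoms and state what "the barrier" of its one saddle point amounts to, depending on how it is quoted.

Answer. Start from the reactant `C[N:7]([CH2:4][CH:2]=[CH2:5])[C:1](c1cccnc1)=[CH2:6]`. N7 carries three groups: a methyl group, the allyl chain through C4, and the vinylic carbon C1. C1 bears the pyridyl ring and is doubly bonded to the terminal methylene C6. In the allyl chain C4 is singly bonded to C2, and C2 is doubly bonded to the terminal methylene C5. The product `C/[N:7]=[C:1](/c1cccnc1)[CH2:6][CH2:5][CH:2]=[CH2:4]` has C6 joined to C5, and N7 has let go of C4. In the same step C6-C5 forms and N7-C4 breaks. C1-N7 rises to a double bond and C6-C1 drops to a single bond. In the chain, C4-C2 rises to a double bond and C2-C5 drops to a single bond. The methyl group and the pyridyl ring keep their places on N7 and C1. At the transition state the reacting atoms form a ring of six atoms, of boat shape.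

Two things are open. From which minimum is the height of this saddle point counted? What does each level of theory give on the same geometries?

A convention comes before any number: what follows is electronic energy at ωB97M-V/def2-TZVP on geometries from B3LYP-D3(BJ)/def2-SVP in the gas phase wherever nothing else is named, with each barrier counted from the reactant at its lowest located minimum. Quoted in that way, the calculation finds a 45.3 kcal/mol barrier in electronic energy above the reactant at its lowest located minimum at ωB97M-V/def2-TZVP//B3LYP-D3(BJ)/def2-SVP in the gas phase.

Now the starting point of the count. The reactant is one molecule, and the path from the saddle point back ends in a minimum of its own. The same saddle point then has a 45.0 kcal/mol barrier in electronic energy above the minimum at the reactant end of the path at ωB97M-V/def2-TZVP//B3LYP-D3(BJ)/def2-SVP in the gas phase.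

Now the level of theory. Side by side, on the geometries optimised at B3LYP-D3(BJ)/def2-SVP, the saddle point's and those of the minima on both sides, the barrier in electronic energy above the reactant at its lowest located minimum in the gas phase comes to 39.5 kcal/mol at B3LYP-D3(BJ)/def2-SVP, 37.5 kcal/mol at B3LYP-D3(BJ)/6-31G(d), 37.7 kcal/mol at B3LYP-D3(BJ)/def2-TZVP, 45.8 kcal/mol at ωB97X-D/6-311+G(d,p) and 45.3 kcal/mol at ωB97M-V/def2-TZVP. Three shifts remain to be named. With the first basis set exchanged, in electronic energy in the gas phase, the change from B3LYP-D3(BJ)/def2-SVP to B3LYP-D3(BJ)/6-31G(d)//B3LYP-D3(BJ)/def2-SVP lowers the barrier, counted from the reactant at its lowest located minimum, by 2.0 kcal/mol. For the next basis set, in electronic energy in the gas phase, the change from B3LYP-D3(BJ)/def2-SVP to B3LYP-D3(BJ)/def2-TZVP//B3LYP-D3(BJ)/def2-SVP lowers the barrier, counted from the reactant at its lowest located minimum, by 1.8 kcal/mol. With another functional, in electronic energy in the gas phase, the change from B3LYP-D3(BJ)/def2-SVP to ωB97X-D/6-311+G(d,p)//B3LYP-D3(BJ)/def2-SVP raises the barrier, counted from the reactant at its lowest located minimum, by 6.3 kcal/mol.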